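Look at `C/[N:4]=[C:7](\C)[O:3][C:1](=O)c1ccccc1Cl>>C[N:4]([C:7](C)=[O:3])[C:1](=O)c1ccccc1Cl`: which bonds have to be made and broken, and between which atoms? As drawn, from left to right, this step is a Mumm rearrangement. You make one bond, N4-C1, and you break one, O3-C1. What do you have on the left? One molecule, an isoimide, in which N4 is an imine nitrogen bearing a methyl group and double-bonded to C7, while O3 bridges C7 and the carbonyl carbon C1. And on the right? Again one molecule, this time an open-chain imide: N4 bears a methyl group and two carbonyl carbons, C1 and C7. Now turn to C7, which stays bonded to both O3 and N4. C7-N4 drops to a single bond, and C7-O3 rises to a double bond. On the product side, you can read O3 as the oxygen of an acetyl group, with C7 as its carbonyl carbon. What is on C1? It has its own carbonyl oxygen, which carries no label, and a benzene ring with a chlorine on the ring carbon next to the one bonded to C1. You can call C1 the carbonyl carbon of an ortho-chlorobenzoyl group, which sits on O3 on the left and on N4 on the right. The class is one in which one molecule becomes another; both reaction energies are differences between the reactant and the product, each at its lowest located minimum, product side less reactant side; the level is B3LYP-D3(BJ)/def2-SVP in the gas phase, for geometries and harmonic frequencies too. For this step the calculation gives a reaction energy of -20.5 kcal/mol in electronic energy and of -19.7 kcal/mol with zero-point energy: its correction is +0.8 kcal/mol. Every vibration keeps some energy even at absolute zero, its zero-point energy; the number of molecules stays the same, so no free motion is traded for vibration: the correction comes from vibrations that have grown stiffer or softer. Class aside, over 14,077 computed steps in which one molecule becomes another, none larger than 26 non-hydrogen atoms, the middle one of the corrections is 0.0 kcal/mol; four in five stay between -0.9 kcal/mol and +1.8 kcal/mol; so a step of no known class is estimated by its electronic reaction energy unchanged, with 1.8 kcal/mol as the margin. For the 147 steps counted in this class alone the correction has a median of +0.9 kcal/mol and spans +0.4 kcal/mol to +1.1 kcal/mol in four cases of five; the step told here stands inside that range. The finer rule puts the reaction energy with zero-point energy of a further step of the class at its electronic reaction energy plus 0.9 kcal/mol, margin 0.5 kcal/mol (how far that range reaches from its median); the two margins come from how far the corrections scatter; the error of the level itself is in neither. On this step the coarser rule adds nothing: -20.5 kcal/mol against -19.7 kcal/mol computed, 0.8 kcal/mol apart, inside the coarser rule's margin of 1.8 kcal/mol. Worked with the class's median, -20.5 kcal/mol plus 0.9 kcal/mol comes to -19.6 kcal/mol, 0.1 kcal/mol from the computed -19.7 kcal/mol, inside the class's margin of 0.5 kcal/mol; of the two the class's rule lands nearer.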